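`C[S@:2](=[O:6])[CH2:4]/[CH:9]=[CH:5]/Cc1ccccc1`

The bonds to look for are C5-O6, the one to be made, and C4-S2, the one to be broken, and this is the reaction that holds them: `C[S@:2](=[O:6])[CH2:4]/[CH:9]=[CH:5]/Cc1ccccc1>>C[S:2][O:6][C@H:5](Cc1ccccc1)[CH:9]=[CH2:4]`. As drawn, from left to right, this step is a [2,3]-sigmatropic rearrangement of an allylic sulfoxide or selenoxide (the Mislow-Evans type).

What do you have on the left? A sulfoxide. Sulfur S2 carries a methyl group, the oxygen O6 through a double bond, and the methylene carbon C4. From C4 the chain runs on to C9, and C9 and C5 share a carbon-carbon double bond. The sulfur is drawn as a stereocentre.

What do you have on the right? Sulfur S2 keeps its methyl group and now holds O6 through a single bond, and O6 is bonded to C5. This is a sulfenate ester. C9 and C4 share the double bond, and C4 is a methylene end. C5 is the stereocentre as drawn, with four different partners: O6, C9, a hydrogen and a benzyl group.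

So where does the change lie? Walk round the reacting atoms, from S2 to O6, on to C5, to C9, to C4 and back to S2. C5-O6 forms. C4-S2 breaks. Three further bonds change along the way: C9-C4 rises to a double bond, C5-C9 drops to a single bond, and S2-O6 drops to a single bond. At the saddle point these reacting atoms form a ring of five atoms.

What does this step bear at those atoms? Take them one at a time. S2 bears the methyl group. O6 bears nothing beyond its bonds to S2 and C5. C4 bears two hydrogens and C9 bears one. C5 bears one hydrogen and the benzyl group, whose methylene carbon is bonded directly to C5 and links it to the phenyl ring. The phenyl ring stands one carbon away from the reacting atoms, and none of its bonds are on the list of changes.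

A bond's progress is the share made of its change in Wiberg bond order from end to end of the path; the energies, electronic, in the gas phase, at B3LYP-D3(BJ)/def2-SVP, count from the minimum at the reactant end of the path. 9.9 kcal/mol is the barrier, -9.0 kcal/mol the reaction energy. The saddle point in numbers: C5-O6 2.08 Å (bond order 0.34) and C4-S2 2.49 Å (bond order 0.34). The 96 steps of its class, computed alike, have a median of 45% for how far the two forming and breaking bonds have come at the saddle point, and eight of ten lie between 39% and 49%; here it is 46% on the mean: this step lies inside that span. Cut in two at their median reaction energy, -10.2 kcal/mol, these steps part so: the more downhill half has its saddle points at a median of 43%, the other half at 47%: in this class the bonds have come less far at the saddle points of the more downhill steps; this step is of the less downhill half. Three classes, computed alike and ordered by their median reaction energies, each with that median and, behind it, the median of how far the bonds have come at its saddle points: 70 steps of the kind a diimide reduction of an alkyne: -89.3 kcal/mol, 15%; this step's own class, 96 steps: -10.2 kcal/mol, 45%; 53 steps of the kind a 1,3-dipolar cycloaddition of a diazo compound to a nitrile: -10.0 kcal/mol, 33%. On a next step of this step's class allow for 6 points to either side of the class's median: eight of ten or more of its steps lie within that; less far the more downhill that next step is. The def2-SVP basis is too small for the bonds of oxidised sulfur. With the geometries unchanged, a better level, ωB97M-V/def2-TZVP, gives this step a barrier of 21.9 kcal/mol and a reaction energy of -0.5 kcal/mol. At ωB97M-V/def2-TZVP the median reaction energy for this step's class would be about -1 kcal/mol in place of -10.2 kcal/mol. By experiment, the equilibrium between an allylic sulfoxide and its sulfenate usually lies on the side of the sulfoxide.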